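The cyclopropyl member: `[N-:1]=[N+:3]=[O:5].C1CC1[CH:8]=[CH2:4]>>C1CC1[C@@H:8]1[N:1]=[N:3][O:5][CH2:4]1`. The dimethylcarbamoyl member: `[N-:1]=[N+:3]=[O:5].CN(C)C(=O)[CH:8]=[CH2:4]>>CN(C)C(=O)[C@@H:8]1[N:1]=[N:3][O:5][CH2:4]1`. One class holds both reactions shown: taken from left to right as drawn, either one is a 1,3-dipolar cycloaddition of nitrous oxide to an alkene.

Nitrous oxide stands on the left-hand side of both members, a chain of N1, N3 and O5 with a negative formal charge on N1 and a positive one on N3. Beside it stands an alkene, whose double bond joins the methylene end C4 to C8. The right-hand side of each member is a single molecule, a ring of five atoms that runs through C8, N1, N3, O5 and C4 and closes back on C8. Two bonds are new there: O5-C4 forms, and N1-C8 forms. No bond of the left-hand side is gone outright: O5-N3 drops to a single bond, C4-C8 drops to a single bond, and the formal charges on N1 and N3 disappear. The one group that is changed stands on C8. In the cyclopropyl member it is a three-membered carbon ring, bonded to C8 through one of its ring carbons. In the dimethylcarbamoyl member it is a carbonyl carbon bonded to C8, and that carbon also bears the oxygen and a nitrogen with two methyl groups. C8 is an atom whose bonds change, and the group sits directly on it on both sides: on the left on an alkene carbon, on the right on a ring carbon bonded to N1 and C4.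

The structures of reactants and products were optimised once, at B3LYP-D3(BJ)/def2-SVP, and their harmonic frequencies come from that level too; right-hand side less left-hand side, taken between the separate, relaxed molecules of the two sides: that is either member's reaction energy; the four reaction energies are computed at B3LYP-D3(BJ)/def2-SVP for the gas phase; two reaction energies within 1.0 kcal/mol of each other are too close to call; otherwise the more negative one is named as the lower; each free energy is that of ideal gases at 1 atm and 298.15 K; both reactions join two molecules into one; the entropy lost with the free motion of two molecules enters only the free energy, with a plus sign. In electronic energy the cyclopropyl member shows a reaction energy of -6.8 kcal/mol, the dimethylcarbamoyl member one of -8.1 kcal/mol; the difference comes to 1.3 kcal/mol, and the lower value belongs to the dimethylcarbamoyl member. For the reaction energy in free energy the calculation returns 7.4 kcal/mol for the cyclopropyl member and 7.2 kcal/mol for the dimethylcarbamoyl member; the two differ by 0.2 kcal/mol: too close to call. Run the dimethylcarbamoyl member's reaction forwards and the cyclopropyl member's backwards, on paper: the energy of that exchange is the dimethylcarbamoyl member's reaction energy less the cyclopropyl member's. The shifts from electronic energy to free energy are +14.2 kcal/mol (the cyclopropyl member) and +15.3 kcal/mol (the dimethylcarbamoyl member); the difference reads -1.3 kcal/mol in electronic energy and -0.2 kcal/mol in free energy and so changes by 1.1 kcal/mol. From 119 reactions of this class 104 pairs were formed and counted: by size, reaction energies shift by 14.4 kcal/mol in the median and differences change by 0.5 kcal/mol; eight in ten differences change by no more than 1.0 kcal/mol; a lower member can be named in electronic energy in 76 pairs: in free energy the same member is lower in 69, the other in none, and the call is too close in 7; this pair is part of that count. If the pair is a new one of this class, the difference in electronic energy serves as the estimate in free energy, to within 1.0 kcal/mol eight times out of ten; in 69 of the 76 ranked pairs the lower member stays the same; the 0.5 kcal/mol of a difference compares with 14.4 kcal/mol for a reaction energy on its own: at least double; the counts compare one setting with the other and give no verdict on the harmonic treatment. For this pair the rule is off by 1.1 kcal/mol, a miss outside the 1.0 kcal/mol that covers eight pairs in ten; and a ranking is possible in electronic energy (the dimethylcarbamoyl member lower) but not in free energy.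

How often such an estimate holds was counted on some computed cases of the class; for further cases it may hold less often.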